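`C[c:10]1[n:5][n:11][cH:4][n:3][n:2]1.CC[C:8]#[C:7]C(=O)OC`

What exactly changes, bond by bond, when this methyl tetrazine meets this alkyne ester?

Two new bonds, C10-C7 and C4-C8, are what this reaction asks for: `C[c:10]1[n:5][n:11][cH:4][n:3][n:2]1.CC[C:8]#[C:7]C(=O)OC>>CC[C:8]1=[C:7](C(=O)OC)[C@@:10]2(C)[N:5]=[N:11][C@@H:4]1[N:3]=[N:2]2`.

As drawn, from left to right, this step is a Diels-Alder reaction of an azine with an alkyne.

The azine is a tetrazine, a six-membered ring of four nitrogen atoms and two carbon atoms. Its carbon C10 carries a methyl group and its carbon C4 carries a hydrogen atom. These two carbons stand opposite each other in the ring, with N2 and N3 on one side and N5 and N11 on the other. The alkyne partner is an ester: C7 carries the ester group, C8 carries an ethyl group, and C7-C8 is the triple bond.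

On the product side, C10-C7 and C4-C8 are single bonds, and C7-C8 is a double bond. No bond breaks as drawn, yet the bonds of the azine ring are drawn anew: C10-N2, C10-N5, N3-C4 and N11-C4 are single bonds, while N2-N3 and N5-N11 are double bonds. The product is one bicyclic molecule with C10 and C4 as its bridgeheads. Three bridges of two atoms each join them: N2 and N3, N5 and N11, C7 and C8. C10 has four neighbours, the methyl carbon, N2, N5 and C7, and C4 has four as well, its hydrogen, N3, N11 and C8.

Both levels are run on one set of geometries, from B3LYP-D3(BJ)/def2-SVP; reaction energies are differences between the separate, relaxed molecules of the two sides; the comparison is of electronic energies in the gas phase.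

From M06-2X/def2-TZVP to ωB97M-V/def2-TZVP this step's reaction energy goes from -38.3 kcal/mol to -41.5 kcal/mol; that is a shift of -3.2 kcal/mol.

Over 182 counted steps of this class, the median shift is -3.1 kcal/mol, with eight of ten between -4.0 kcal/mol and -2.2 kcal/mol; this step, one of those counted, lies inside that span.

On a further step of the class, its reaction energy at M06-2X/def2-TZVP less 3.1 kcal/mol stands for the one at ωB97M-V/def2-TZVP, usually to within 0.9 kcal/mol, that span's farthest reach from its median; it is the shift's spread that the margin measures: how near either level comes to the true value is another matter.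

For this step the rule yields -38.3 kcal/mol less 3.1 kcal/mol, that is -41.4 kcal/mol; the value computed at ωB97M-V/def2-TZVP is -41.5 kcal/mol, a gap of 0.1 kcal/mol, inside the margin; taken over unchanged, the value at M06-2X/def2-TZVP would lie 3.2 kcal/mol from the one at ωB97M-V/def2-TZVP.

How often such an estimate holds was counted on some computed cases of the class; for further cases it may hold less often.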